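`C[C-:9](O)[NH+:2]=[CH2:1].C1[CH2:8][CH2:3]1`

Let us start with what is on the board. C9 carries a methyl group and a hydroxyl group and bears the formal negative charge. Its neighbour N2 carries a hydrogen and the formal positive charge, and a double bond joins N2 to C1, a methylene end. The partner is a three-membered ring of methylene groups, and C8 and C3 are two of its three carbons, bonded to each other. Written out, the step is `C[C-:9](O)[NH+:2]=[CH2:1].C1[CH2:8][CH2:3]1>>C[C:9]1(O)[NH:2][CH2:1][CH2:3]C[CH2:8]1`.

Reading across the arrow, C9-C8 forms, C1-C3 forms, and C8-C3 breaks. The product has a six-membered ring with one nitrogen in it: going round, we pass C9, N2, C1, C3, the third carbon of the old ring, and C8. C9 keeps its methyl and hydroxyl groups, and the three-membered ring is gone.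

Now we want a height for the saddle point between these structures, and a barrier is always a barrier at some level. The saddle point and the minima on both sides were optimised at B3LYP-D3(BJ)/def2-SVP, and each other level here is a single point on those structures. How far does the barrier differ from one level to the next? Which way does each shift go? The level is B3LYP-D3(BJ)/def2-SVP in the gas phase and the energies are given in electronic energy, unless something else is named; a barrier is counted from the separated molecules.

We begin with the level on the same basis set. Going from B3LYP-D3(BJ)/def2-SVP to B3LYP/def2-SVP//B3LYP-D3(BJ)/def2-SVP, in electronic energy in the gas phase, raises the barrier, counted from the separated molecules, by 7.3 kcal/mol. Next come the two levels on the other basis set. Going from B3LYP-D3(BJ)/def2-SVP to M06-2X/def2-TZVP//B3LYP-D3(BJ)/def2-SVP, in electronic energy in the gas phase, raises the barrier, counted from the separated molecules, by 6.3 kcal/mol. For the last of them, going from B3LYP-D3(BJ)/def2-SVP to ωB97M-V/def2-TZVP//B3LYP-D3(BJ)/def2-SVP, in electronic energy in the gas phase, raises the barrier, counted from the separated molecules, by 4.7 kcal/mol.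

Those are shifts. And the barriers themselves, taken in the same order of levels? Keeping the structures of the saddle point and of the minima on both sides as B3LYP-D3(BJ)/def2-SVP gave them, the barrier in electronic energy above the separated molecules in the gas phase is 43.7 kcal/mol at B3LYP-D3(BJ)/def2-SVP, 51.0 kcal/mol at B3LYP/def2-SVP, 49.9 kcal/mol at M06-2X/def2-TZVP and 48.4 kcal/mol at ωB97M-V/def2-TZVP.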